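`c1csc([C:5]#[N+:7][O-:9])c1.O=C[CH:2]=[CH2:6]`

The ring comes first. Five reacting atoms make it up: C5, N7 and O9 in one partner, C2 and C6 in the other. The reaction as drawn is `c1csc([C:5]#[N+:7][O-:9])c1.O=C[CH:2]=[CH2:6]>>O=C[C@@H:2]1[C:5](c2cccs2)=[N:7][O:9][CH2:6]1`. The step drawn here, read from left to right, is a 1,3-dipolar cycloaddition of a nitrile oxide to an alkene.

I read the left side now. In `[O-:9][N+:7]#[C:5]c1cccs1` the chain runs from the ring with the sulfur atom to C5, then to N7, then to O9. C5 is triply bonded to N7. N7 carries a positive formal charge and O9 a negative one. In `[CH2:6]=[CH:2]C=O` C2 and C6 share a double bond. C2 bears the aldehyde group. C6 is the methylene end.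

Now the right side, `O=C[C@H:2]1[CH2:6][O:9][N:7]=[C:5]1c1cccs1`. C5 is joined to C2 and O9 is joined to C6, so a ring closes through N7. Two bonds form: C5-C2 and O9-C6. C2-C6 drops to a single bond. C5-N7 is drawn as a double bond here. O9-N7 is drawn single on both sides. The aldehyde group stays on C2, and the ring with the sulfur atom stays on C5.

What stays open is the path itself. I fix my terms first. What follows is electronic energy at B3LYP-D3(BJ)/def2-SVP in the gas phase, with each barrier counted from the complex of the two partners, wherever nothing else is named. By bond order is meant the Wiberg bond order in the IAO basis.

I read the path from the reactant end. Where does the transition state lie? 41% of the stretch of the path in which the bonds change lies before the transition state. I stop there and look at C5, C2, O9 and C6. At 41% of the stretch of the path in which the bonds change, the electronic energy at B3LYP-D3(BJ)/def2-SVP in the gas phase is 13.7 kcal/mol above the complex of the two partners, with C5-C2 at 2.25 Å (bond order 0.28), O9-C6 at 2.13 Å (0.31). The transition state is s-trans, with the carbonyl oxygen on the side of its bond to C2 away from the double bond C2-C6. This summit carries a barrier of 13.7 kcal/mol in electronic energy above the complex of the two partners at B3LYP-D3(BJ)/def2-SVP in the gas phase. Beside it stands a barrier of 15.6 kcal/mol in electronic energy above the complex of the two partners at ωB97M-V/def2-TZVP//B3LYP-D3(BJ)/def2-SVP in the gas phase.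

Which new bond has come further at this summit? At the transition state, O9-C6 and C5-C2 are about equally far along. Is the transition state early or late? At the transition state the two forming bonds stand, on average, at 30% of their change in bond order; under 40% counts as early and over 60% as late, so it is early; the per cent of the stretch measures something else, the place on the way. And across the path, do C5-C2 and O9-C6 change together or one after the other? Along the path O9-C6 and C5-C2 change together. The path runs in one stage. Where does each new bond reach the middle of its change? C5-C2 has made half of its change by 56% of the stretch of the path in which the bonds change. O9-C6 has made half of its change by 55% of that stretch.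

I walk on along the path and check C5-C2 and O9-C6 again. At 75% of the stretch of the path in which the bonds change, the electronic energy at B3LYP-D3(BJ)/def2-SVP in the gas phase is 1.2 kcal/mol below the complex of the two partners, with C5-C2 at 1.88 Å (bond order 0.71), O9-C6 at 1.79 Å (0.70). The path goes on beyond the point at 75% of that stretch: the energy there is still 30.0 kcal/mol above the minimum at the product end of the path. For the whole step I get a -31.2 kcal/mol reaction energy in electronic energy between the minima at the two ends of the path at B3LYP-D3(BJ)/def2-SVP in the gas phase. With the geometries unchanged, a better level, ωB97M-V/def2-TZVP, gives this step a reaction energy of -40.7 kcal/mol.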